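`COc1ccccc1S[C:8]([O:9][CH2:2][CH:4]=[CH2:7])=[S:6]`

The ring in which the bonds change has six atoms, running S6, C8, O9, C2, C4, C7 in the reaction `COc1ccccc1S[C:8]([O:9][CH2:2][CH:4]=[CH2:7])=[S:6]>>COc1ccccc1S[C:8](=[O:9])[S:6][CH2:7][CH:4]=[CH2:2]`. At the saddle point these six atoms lie roughly as in the boat form of cyclohexane. The starting molecule is built around C8, which carries S6 by a double bond, O9 by a single bond, and a third atom, a sulfur that links it to a benzene ring. That benzene ring has a methoxy group on the carbon next to the one bearing the sulfur. O9 carries an allyl chain: C2 is the methylene joined to O9, C4 bears one hydrogen, and C7 is the methylene end of the C4-C7 double bond. The chain carries no other group. In the one step as drawn, the S6-C7 bond forms at the free end of the chain, and the O9-C2 bond breaks in the same step. C4-C7 drops to a single bond and C2-C4 rises to a double bond, which leaves the allyl chain hanging from S6 through C7, with C2 as its new methylene end. C8-O9 rises to a double bond and S6-C8 drops to a single bond, making C8 a carbonyl carbon between two sulfur atoms.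

For this reaction's class there is a card (the numbers of one class's reactions, counted together), made from 31 reactions that we computed ourselves; as drawn, each is a [3,3] rearrangement of an O-allylic thiono compound to the S-allylic thiolo compound, drawn as one step; all of them start from an O-allylic S-methyl xanthate, N,N-dimethylthionocarbamate, O-methyl thionocarbonate or thionoacetate whose allyl part bears one group, an aromatic ring, on the middle carbon, an O-allyl S-aryl xanthate, or an O-allyl thionoester with an aromatic ring on the thiocarbonyl carbon; the card takes, of each reaction, the path that passes through a boat-shaped saddle point. A barrier counts from the minimum at the reactant end of the path; all energies are electronic, at ωB97M-V/def2-TZVP//B3LYP-D3(BJ)/def2-SVP in the gas phase. On the card the middle eight tenths of the barriers run from 27.4 kcal/mol to 32.3 kcal/mol, around a median of 29.6 kcal/mol. Tried on its own members, each left out in turn, the median of the others misses the calculated barrier by 1.4 kcal/mol on the mean; 61% of these estimates lie within two kcal/mol. The estimate for this reaction is 29.5 kcal/mol: the median of the members beside it. Computed for this reaction itself, the barrier is 30.0 kcal/mol. Of the card's barriers eight in ten fill a range, and this one lies inside it. The estimate stands 0.5 kcal/mol too low, which is smaller than the 1.4 kcal/mol that the card errs by on the mean. At the saddle point, S6-C7 spans 2.49 Å to 2.61 Å over the card's middle eight tenths, is estimated at 2.54 Å and calculated at 2.61 Å; O9-C2 spans 1.84 Å to 1.91 Å over the card's middle eight tenths, is estimated at 1.89 Å and calculated at 1.90 Å.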